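The bond to be made in `FC(F)(F)[C:5]1=[CH:1][CH:3]=[CH:2][C@H:8]1[SiH3:7]>>FC(F)(F)[C:5]1=[CH:8][C@H:2]([SiH3:7])[CH:3]=[CH:1]1` is Si7-C2, and the bond to be broken is Si7-C8. The three hydrogens on Si7 stay on it from start to finish.

Where does Si7 stand on each side of the arrow? In the reactant it stands on C8, the one saturated carbon of the five-membered ring, which also carries a hydrogen. In the product it stands on C2, now the saturated ring carbon, which also carries a hydrogen. C8 and C2 are directly bonded to each other in both structures, so the silyl group passes between neighbouring ring atoms.

What happens to the ring bonds when the saturated carbon changes places? The reactant has its ring double bonds at C1-C5 and C2-C3, and the product has them at C8-C5 and C3-C1. Each side therefore has two double bonds in the five-membered ring. Read bond by bond, C8-C5 rises to a double bond and C3-C1 rises to a double bond. C2-C3 drops to a single bond and C1-C5 drops to a single bond.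

Does any atom enter or leave? None does: the ring keeps its five carbons, and the product is an isomer of the reactant.

Where is the trifluoromethyl group in all this? It stands on C5 on both sides of the arrow. In the reactant, C8 with its silyl group is bonded directly to C5. In the product, C8 lies between C5 and C2, the carbon that now bears the silyl group.

How high is the saddle point on the path from this reactant to this product?

Energies are electronic, at B3LYP-D3(BJ)/def2-SVP; the barrier is counted from the minimum at the reactant end of the path; each number in a solvent rests on single points at the gas-phase geometries and is set against the gas phase; 0.5 kcal/mol or less counts as about the same.

In the calculation, the shift of Si7 from C8 to C2 has a barrier of 14.4 kcal/mol in the gas phase.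

In the conductor-like model acetonitrile lowers the barrier by 0.7 kcal/mol and toluene lowers it by 0.4 kcal/mol: the second counts as about the same as in the gas phase.

In SMD acetonitrile lowers the barrier by 0.8 kcal/mol and toluene lowers it by 0.3 kcal/mol: the second counts as about the same as in the gas phase.

The conductor-like model and SMD lie within 0.5 kcal/mol of each other in the barrier, for each solvent.

By charge is meant the IAO charge.

The labelled atoms are Si7 and the five ring carbons C8, C2, C3, C1 and C5, and the bonds that change at them are Si7-C2, which forms, Si7-C8, which breaks, C8-C5 and C3-C1, which rise to double bonds, and C2-C3 and C1-C5, which drop to single bonds.

The labelled atoms bear about as much charge, whatever its sign, at the transition state as at the reactant end of the path.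

Take 100 steps computed alike whose labelled atoms bear about as much charge, signs aside, at the transition state: acetonitrile in the conductor-like model lowers the barrier in 51 of them, leaves it about the same in 33 and raises it in 16; this step is among the 51 with the lower barrier; in SMD acetonitrile lowers this step's barrier.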